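`F[C:9](=[CH2:3])[CH:5]=[O:1].CCS[CH:8]=[CH2:4]`

C9 carries a fluorine atom and sits between the methylene end C3 and the aldehyde carbon C5, which holds O1. In the other molecule C8 carries the ethylthio group and C4 is a methylene end. Written out, the step is `F[C:9](=[CH2:3])[CH:5]=[O:1].CCS[CH:8]=[CH2:4]>>CCS[C@H:8]1[O:1][CH:5]=[C:9](F)[CH2:3][CH2:4]1`. As drawn, from left to right, this step is a hetero-Diels-Alder reaction of a heterodiene with an alkene. Two bonds form, C3-C4 and O1-C8. C9-C5 rises to a double bond, C3-C9 drops to a single bond, C5-O1 drops to a single bond and C4-C8 drops to a single bond.

How high should the climb be, and how far down should the step lead? A forecaster who saw only the structures guessed at both. The forecaster reasoned that the fluorine on C9 would lower the diene's empty orbital and help the barrier somewhat. The forecaster thought sulfur a weaker donor than oxygen and expected less help from it. The forecaster reasoned that two pi bonds would turn into two sigma bonds with one pi bond kept, and it expected a strong release of energy. It thought residual eclipsing in the product ring would temper that slightly.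

How high is the climb? Unless something else is named, an energy here is an electronic energy at ωB97M-V/def2-TZVP on geometries from B3LYP-D3(BJ)/def2-SVP in the gas phase and a barrier is counted from the separated molecules. The climb comes out as a barrier of 18.1 kcal/mol at ωB97M-V/def2-TZVP//B3LYP-D3(BJ)/def2-SVP in the gas phase, in electronic energy, above the separated molecules. The blind forecast of 21.0 kcal/mol for the barrier in electronic energy above the separated molecules at ωB97M-V/def2-TZVP//B3LYP-D3(BJ)/def2-SVP in the gas phase proved 2.9 kcal/mol too high.

From where else can it be counted? The complex of the two partners offers a second start, with a barrier of 23.9 kcal/mol at ωB97M-V/def2-TZVP//B3LYP-D3(BJ)/def2-SVP in the gas phase, in electronic energy, above the complex of the two partners. As for the gap between the two starts, counted from the complex of the two partners the barrier in electronic energy at B3LYP-D3(BJ)/def2-SVP in the gas phase is 8.5 kcal/mol higher than counted from the separated molecules. Keep basis-set superposition in mind: with a double-zeta basis, partners that sit close use each other's basis functions, so the complex and the saddle point both come out a few kcal/mol too low relative to the separated molecules.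

What do other levels give on the same structures? One set of structures, the saddle point and the minima on both sides as optimised at B3LYP-D3(BJ)/def2-SVP, gives a barrier in electronic energy above the separated molecules in the gas phase of 8.3 kcal/mol at B3LYP-D3(BJ)/def2-SVP, 17.0 kcal/mol at B3LYP/6-31G(d), 14.9 kcal/mol at M06-2X/6-311+G(d,p), 16.0 kcal/mol at M06-2X/def2-TZVP and 18.1 kcal/mol at ωB97M-V/def2-TZVP. Three shifts spell this out. With B3LYP-D3(BJ)/def2-SVP as the reference, B3LYP/6-31G(d)//B3LYP-D3(BJ)/def2-SVP gives a barrier, counted from the separated molecules, that is 8.7 kcal/mol higher, in electronic energy in the gas phase. In the same way, with B3LYP-D3(BJ)/def2-SVP as the reference, M06-2X/6-311+G(d,p)//B3LYP-D3(BJ)/def2-SVP gives a barrier, counted from the separated molecules, that is 6.6 kcal/mol higher, in electronic energy in the gas phase. Likewise, with B3LYP-D3(BJ)/def2-SVP as the reference, M06-2X/def2-TZVP//B3LYP-D3(BJ)/def2-SVP gives a barrier, counted from the separated molecules, that is 7.7 kcal/mol higher, in electronic energy in the gas phase.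

Where does the step lead? The calculation gives a -31.2 kcal/mol reaction energy at ωB97M-V/def2-TZVP//B3LYP-D3(BJ)/def2-SVP in the gas phase, in electronic energy, between the separate, relaxed molecules of the two sides. The blind forecast of -27.0 kcal/mol for the reaction energy in electronic energy between the separate, relaxed molecules of the two sides at ωB97M-V/def2-TZVP//B3LYP-D3(BJ)/def2-SVP in the gas phase proved 4.2 kcal/mol too high. The path comes to a -24.5 kcal/mol reaction energy at ωB97M-V/def2-TZVP//B3LYP-D3(BJ)/def2-SVP in the gas phase, in electronic energy, between the minima at the two ends of the path. The step shows a -21.7 kcal/mol reaction energy at B3LYP-D3(BJ)/def2-SVP in the gas phase, in electronic energy, between the minima at the two ends of the path.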